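`COC(=O)C[C:9]1=[CH:2][C@@H:5](C)[C:6](=[O:4])[CH2:8]1`

A: The ketone is a ring of five atoms. C6 carries the carbonyl oxygen O4 and is bonded to C5, which bears a methyl group, and to the methylene carbon C8. C8 is bonded to C9, which carries the side chain with the methyl ester. C9 is double-bonded to C2, and C2 is bonded to C5.

B: And the step as drawn?

A: It runs `COC(=O)C[C:9]1=[CH:2][C@@H:5](C)[C:6](=[O:4])[CH2:8]1>>COC(=O)C[C:9](/[CH:2]=[CH:5]/C)=[CH2:8].[C-:6]#[O+:4]`. As drawn, from left to right, this step is a cheletropic loss of carbon monoxide from a cyclic ketone to a diene.

B: Which bonds change?

A: C5-C6 and C8-C6 break, and C6 leaves with O4 as carbon monoxide. C5-C2 rises to a double bond, C9-C8 rises to a double bond, C6-O4 rises to a triple bond, and C2-C9 drops to a single bond.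

B: So the methyl group ends on the new double bond C5-C2, and the ester side chain stays on C9. What is open, then? How high is the barrier, and how far does its number move with the kind of energy quoted?

A: First the convention: unless something else is named, an energy here is an electronic energy at ωB97M-V/def2-TZVP on geometries from B3LYP-D3(BJ)/def2-SVP in the gas phase, and a barrier is counted from the reactant at its lowest located minimum. For this step the calculation finds a 54.4 kcal/mol barrier in electronic energy above the reactant at its lowest located minimum at ωB97M-V/def2-TZVP//B3LYP-D3(BJ)/def2-SVP in the gas phase.

B: Now zero-point energy?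

A: Then we have a 52.3 kcal/mol barrier in electronic energy with zero-point energy above the reactant at its lowest located minimum at ωB97M-V/def2-TZVP//B3LYP-D3(BJ)/def2-SVP in the gas phase.

B: Enthalpy?

A: Next comes a 52.6 kcal/mol barrier in enthalpy above the reactant at its lowest located minimum at ωB97M-V/def2-TZVP//B3LYP-D3(BJ)/def2-SVP in the gas phase.

B: And free energy with every mode harmonic?

A: Here we reach a 52.4 kcal/mol barrier in free energy (harmonic, 1 atm) above the reactant at its lowest located minimum at ωB97M-V/def2-TZVP//B3LYP-D3(BJ)/def2-SVP in the gas phase.

B: What does the treatment of low modes after Grimme do?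

A: It gives each vibration an entropy between that of a harmonic oscillator and that of a free rotor, the softer the vibration the closer to the rotor, while zero-point energy and enthalpy stay harmonic. With that treatment the step carries a 52.2 kcal/mol barrier in free energy (low modes after Grimme, 1 atm) above the reactant at its lowest located minimum at ωB97M-V/def2-TZVP//B3LYP-D3(BJ)/def2-SVP in the gas phase.

B: And the standard state?

A: The molar standard state brings a 52.4 kcal/mol barrier in free energy (harmonic, 1 M) above the reactant at its lowest located minimum at ωB97M-V/def2-TZVP//B3LYP-D3(BJ)/def2-SVP in the gas phase. With the low modes treated as just described, it brings a 52.2 kcal/mol barrier in free energy (low modes after Grimme, 1 M) above the reactant at its lowest located minimum at ωB97M-V/def2-TZVP//B3LYP-D3(BJ)/def2-SVP in the gas phase.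

B: Where does the step lead?

A: To the diene and carbon monoxide, with a reaction energy of 23.5 kcal/mol in electronic energy between the minima at the two ends of the path at ωB97M-V/def2-TZVP//B3LYP-D3(BJ)/def2-SVP in the gas phase.

B: And from the method used for the geometries?

A: That one gives a reaction energy of 26.6 kcal/mol in electronic energy between the minima at the two ends of the path at B3LYP-D3(BJ)/def2-SVP in the gas phase.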